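The forecaster thought first of a four-center hydrogen shift. I follow that thought before I let any number in.

I start from what is drawn. The reactant is `[H]/N=[CH:2]/[C:6](N)(N)[CH:8]=O`. C6 carries two amino groups, the imine carbon C2 and the aldehyde carbon C8. H2 sits on C2. The products are `N=[C:2]=[C:6](N)N` and `O=[CH2:8]`. So C2-H2 breaks, C6-C8 breaks, and C8-H2 forms. The atoms C2, C6, C8 and H2 make up the ring of four atoms in which all of this happens.

Now the reasoning on the barrier. The forecaster reasoned that such a small ring gives the moving hydrogen a poor path and poor orbital alignment, so the cost should be high. It thought that the two amino groups on C6 would stabilise the developing cumulated product and any charge separation. It reasoned that C8 could take up the hydrogen without much rehybridisation, and that the aldehyde fragment should leave readily. The forecaster concluded that these helpers would take something off the cost.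

Then the geometry. The forecaster pictured C6-C8 as clearly stretched at the saddle point. It expected the new bond to H2 to be still long there. It judged that bond making and bond breaking would both stand near their midpoint, so the transition state should be central.

That is the forecast. I commit to it and turn to the calculation.

I take the geometry first. In the reactant, the optimised structure has a C2-H2 distance of 1.10 Å at the reactant end of the path. At the saddle point I find a C2-H2 distance of 1.88 Å at the transition state. The hydrogen's new partner is C8, and here the structure has a C8-H2 distance of 1.24 Å. The forecast of 1.48 Å for C8-H2 was 0.24 Å too long.

Next the carbon-carbon bond. It starts from a C6-C8 distance of 1.54 Å at the reactant end of the path. The saddle point shows a C6-C8 distance of 1.63 Å at the transition state. On this length, the forecast of 2.12 Å for C6-C8 was 0.49 Å too long.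

How far has each bond come? I need a convention for that: charges are IAO charges and bond orders are Wiberg bond orders in the IAO basis, at B3LYP-D3(BJ)/def2-SVP. For the hydrogen's old bond, C2-H2 stands at 84% of its change in bond order at the transition state. For its new bond, C8-H2 stands at 77% of its change in bond order. For the bond to the leaving fragment, C6-C8 stands at 13% of its change in bond order. Against the guess that bond making and bond breaking would both stand near their midpoint, the two bonds to H2 are well past it and C6-C8 is well short of it. Over all of them, the three forming and breaking bonds have made 58% of their change in bond order on average. As to where the saddle point lies, the blind forecast that the transition state would be central holds: the saddle point is central.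

What moves in the imaginary mode? The saddle point has a single imaginary frequency of 727i cm-1. Within that mode, of the stretching of the three forming and breaking bonds in the imaginary mode, C2-H2 makes up 80%. As for the sequence, along the path C2-H2 changes before C6-C8.

Only the energy is left. One convention before it: energies are given in electronic energy at M06-2X/def2-TZVP//B3LYP-D3(BJ)/def2-SVP in the gas phase, unless something else is named, and a barrier is counted from the minimum at the reactant end of the path. The way from reactant to the two fragments has a reaction energy in electronic energy between the minima at the two ends of the path at M06-2X/def2-TZVP//B3LYP-D3(BJ)/def2-SVP in the gas phase that comes to 37.2 kcal/mol. How high is the climb? With the geometry's own method I get a barrier in electronic energy above the minimum at the reactant end of the path at B3LYP-D3(BJ)/def2-SVP in the gas phase that comes to 76.5 kcal/mol. The saddle point then stands at a barrier in electronic energy above the minimum at the reactant end of the path at M06-2X/def2-TZVP//B3LYP-D3(BJ)/def2-SVP in the gas phase that comes to 82.0 kcal/mol. The blind forecast of 56.0 kcal/mol for the barrier in electronic energy above the minimum at the reactant end of the path at M06-2X/def2-TZVP//B3LYP-D3(BJ)/def2-SVP in the gas phase was 26.0 kcal/mol too low.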